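`[H]/N=[C:1]([O:5]O)/[CH:6]=[CH:8]\O`

A: Two bonds carry this step. C8-O5 forms and C1-O5 breaks. O5 is the inner oxygen of the hydroperoxy group, so the whole group moves from one carbon to another. The reactant is `[H]/N=[C:1]([O:5]O)/[CH:6]=[CH:8]\O` and the product is `N=[C:1]=[CH:6][CH:8](O)[O:5]O`.

B: Let me trace the skeleton. C1 bears the imine nitrogen and O5. C6 is joined to C1, and C8 is joined to C6 and carries the hydroxyl group. So the oxygen travels from one end of a three-carbon chain to the other end.

A: Yes. The carbon framework answers as well. C8-C6 drops to a single bond, and C1-C6 rises to a double bond. In the product C1 is doubly bonded to nitrogen on one side and to C6 on the other.

B: And C8 ends with four single bonds, holding both the hydroxyl group and the hydroperoxy group. What ring do the reacting atoms make at the saddle point?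

A: C1, C6, C8 and O5, a ring of four atoms at the transition state.

B: Then my questions are these. How high is the barrier? Where on the path does the transition state lie? Do the bond changes come in one stage or in several?

A: Conventions come ahead of any number: the bond orders are of Wiberg's kind, in the IAO basis and the charges are IAO charges. Also, energies are given in electronic energy at B3LYP-D3(BJ)/def2-SVP in the gas phase, unless something else is named, and a barrier is counted from the minimum at the reactant end of the path.

B: Start on the reactant side of the stretch. Where does O5 stand between its two carbons there?

A: Look at both distances from O5: 24% into the stretch of the path in which the bonds change, the electronic energy at B3LYP-D3(BJ)/def2-SVP in the gas phase stands at 45.5 kcal/mol above the minimum at the reactant end of the path; C8-O5 is 2.12 Å long (bond order 0.15), C1-O5 is 1.61 Å long (0.74).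

B: Now the saddle point. Where does it come?

A: In the calculation, the transition state comes at 44% of the stretch of the path in which the bonds change. As a description of it, judged by how far the bond changes have come, the transition state is central.

B: And each of the two oxygen bonds, taken by itself?

A: For the new bond, C8-O5 reaches half of its change at 47% of the stretch of the path in which the bonds change. For the old one, C1-O5 reaches half of its change at 43% of that stretch.

B: I will leave those two statements as they stand. What of the stages?

A: Along the path the bonds change in one stage.

B: Move on to the product side. I want the same two distances from O5, and the energy at that place.

A: Beyond the saddle point, 74% into the stretch of the path in which the bonds change, the electronic energy at B3LYP-D3(BJ)/def2-SVP in the gas phase stands at 37.9 kcal/mol above the minimum at the reactant end of the path; C8-O5 is 1.58 Å long (bond order 0.78), C1-O5 is 2.07 Å long (0.13).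

B: That leaves the height of the top itself.

A: The path's own level yields a 55.2 kcal/mol barrier in electronic energy above the minimum at the reactant end of the path at B3LYP-D3(BJ)/def2-SVP in the gas phase.

B: Is there a second level on the same geometry?

A: There is, and it returns a 57.1 kcal/mol barrier in electronic energy above the minimum at the reactant end of the path at ωB97M-V/def2-TZVP//B3LYP-D3(BJ)/def2-SVP in the gas phase.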